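`[Cl:6][C:3][Cl:5].FC(F)(F)[C:7]#[C:9]Cc1ccccc1`

The bonds we have to make are C3-C7 and C3-C9, and the step we write for them on the board is `[Cl:6][C:3][Cl:5].FC(F)(F)[C:7]#[C:9]Cc1ccccc1>>FC(F)(F)[C:7]1=[C:9](Cc2ccccc2)[C@:3]1([Cl:6])[Cl:5]`. As drawn, from left to right, this step is an addition of a singlet carbene to an alkyne (a cyclopropene forms).

Let us read the drawing slowly. On the left, C3 has two neighbours, Cl5 and Cl6, and nothing else is attached to it. In the other molecule, C7 and C9 are joined by a triple bond. C7 carries the trifluoromethyl group, and C9 carries a methylene group that leads on to a phenyl ring. On the right, C7-C9 is drawn as a double bond, C3 still holds Cl5 and Cl6, and each of C7 and C9 is bonded to C3. The drawing breaks no bond. The molecule on the right holds a three-membered ring. The two ends of the triple bond carry different groups, so the two new bonds are different bonds, and we want to watch each by its own label.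

We now walk the path from the reactant end. What follows is electronic energy at B3LYP-D3(BJ)/def2-SVP in the gas phase wherever nothing else is named, with each barrier counted from the complex of the two partners. The bond orders are of Wiberg's kind, in the IAO basis. We put a finger on C3 and ask how far it stands from C7 and from C9. 3% into the stretch of the path in which the bonds change, the electronic energy at B3LYP-D3(BJ)/def2-SVP in the gas phase stands at 2.1 kcal/mol above the complex of the two partners; C3-C7 is 2.85 Å long (bond order 0.07), C3-C9 is 2.54 Å long (0.08). C3 is the atom that C3-C7 and C3-C9 share.

Where does the transition state lie? The transition state lies at 25% of the stretch of the path in which the bonds change. And how far have the bond changes come there? Judged by how far the bond changes have come at the transition state, 25% on average (under 40% early, over 60% late), the transition state is early; the per cent of the stretch says where it lies on the way, which is another measure. How high does that transition state stand? The climb comes out as a barrier in electronic energy above the complex of the two partners at B3LYP-D3(BJ)/def2-SVP in the gas phase that comes to 4.1 kcal/mol. Beside it stands a barrier in electronic energy above the complex of the two partners at ωB97M-V/def2-TZVP//B3LYP-D3(BJ)/def2-SVP in the gas phase that comes to 8.4 kcal/mol. Along the path the bonds change in one stage.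

We go on along the path with C3, C7 and C9 in view. How do C3-C7 and C3-C9 stand at the next point we take? 98% into the stretch of the path in which the bonds change, the electronic energy at B3LYP-D3(BJ)/def2-SVP in the gas phase stands at 43.5 kcal/mol below the complex of the two partners; C3-C7 is 1.67 Å long (bond order 0.86), C3-C9 is 1.44 Å long (1.02). The point at 98% of that stretch is not the path's end: its energy stands 22.6 kcal/mol above the minimum at the product end of the path. The calculation gives a -66.1 kcal/mol reaction energy in electronic energy between the minima at the two ends of the path at B3LYP-D3(BJ)/def2-SVP in the gas phase.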